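How far along its path does the saddle point of this step lie, and where does that place it among the other steps of its class?

Begin at the reactant end of the path, where no bond has started to change, and take the reaction as drawn: `[BH3-:9][NH3+:7].C[C:2](c1cc(F)cc(F)c1)=[O:6]>>[BH2:9][NH2:7].C[C@@H:2](c1cc(F)cc(F)c1)[OH:6]`. The step drawn here, read from left to right, is a transfer of two hydrogens from an amine borane to a carbonyl group.

The left side holds two molecules. The amine borane is a boron atom, B9, bonded to a nitrogen atom, N7, with three hydrogens on each. As drawn, it carries a negative formal charge on B9 and a positive one on N7, and the molecule as a whole is neutral. Two of its six hydrogens move: H9 on B9 and H7 on N7. The other four stay where they are, two on each atom.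

The second molecule is a ketone. Its carbonyl carbon, C2, is double-bonded to O6 and carries a methyl group and an aryl group. The aromatic ring of that group has six carbons and two fluorine atoms, which stand meta to each other. Each fluorine also stands meta to the ring carbon bonded to C2.

Now read across the arrow. H9 moves from boron to carbon: B9-H9 breaks and H9-C2 forms. H7 moves from nitrogen to oxygen: H7-N7 breaks and H7-O6 forms. That makes two bonds that form and two that break, all in the same step. The two hydrogens leave neighbouring atoms of the amine borane and arrive on neighbouring atoms of the ketone, as B9 and N7 are bonded to each other and so are C2 and O6.

On the right, C2-O6 drops to a single bond, and O6 is now part of a hydroxyl group. C2 holds four different groups, namely the methyl group, the aryl group, the former H9 and O6, and its configuration is drawn as one defined centre. B9 and N7 remain bonded, each with two hydrogens, and no formal charges are drawn on them. What has become of those four bonds at the saddle point of the path?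

A bond's progress is the share made of its change in Wiberg bond order from end to end of the path; the energies, electronic, in the gas phase, at B3LYP-D3(BJ)/def2-SVP, count from the complex of the two partners. The step has a barrier of 13.8 kcal/mol and a reaction energy of -11.9 kcal/mol. The saddle point in numbers: H7-O6 1.33 Å (bond order 0.32), H9-C2 1.40 Å (bond order 0.41), H7-N7 1.17 Å (bond order 0.57) and B9-H9 1.36 Å (bond order 0.52). On the mean the four forming and breaking bonds have come 40% of their way at the saddle point; the 97 steps of its class computed alike show a median of 38%, eight of ten between 35% and 41%: this step lies at the upper edge of that span, within a point of its end. Halved at the median of their reaction energies, -15.3 kcal/mol, these steps show a median of 38% at the saddle points of the more downhill half and of 39% in the other half: within a point of each other: in this class the two halves do not part; this step is of the less downhill half. Its class beside two others computed alike, in the order of their median reaction energies; each gives that median and the median of how far the bonds have come at the saddle points: 149 steps of the kind a 1,3-dipolar cycloaddition of a nitrile imine to an alkyne: -107.9 kcal/mol, 15%; this step's own class, 97 steps: -15.3 kcal/mol, 38%; 158 steps of the kind a loss of carbon monoxide from a furan-2,3-dione to an alpha-oxoketene: +18.8 kcal/mol, 69%. On a next step of this step's class allow for 3 points to either side of the class's median: eight of ten or more of its steps lie within that.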